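In `C[C:7](=[CH2:9])[N-:5][N+:3]#[C:1]C1OCCO1>>C[C:7]1=[N:5][N:3]=[C:1](C2OCCO2)[CH2:9]1` the one bond to be made is C1-C9, joining the two ends of the chain, and no bond has to be broken outright. C7-C9 drops to a single bond, N5-C7 rises to a double bond, and C1-N3, drawn triple in the reactant, is drawn double in the product. The reactant is a nitrile imine, an open chain with a positive charge on N3 and a negative charge on N5. N5 carries a vinyl group with C7 and C9 as its alkene carbons: C7 bears a methyl group, and C9 is a methylene end. C1 bears a cyclic acetal group, bonded through its carbon that stands between two oxygens. That acetal ring has five atoms, two oxygens and three carbons. The product has a new ring of five atoms, three carbons and two nitrogens, and carries no formal charges. C9 keeps its two hydrogens as a ring methylene.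

The numbers of 32 reactions of our own computing, each, as drawn, a 1,5-electrocyclisation of an N-vinyl nitrile imine, stand together on a card (a summary in numbers, counted over reactions of one class) of this reaction's class; without exception they start from a nitrile imine with a prop-1-en-2-yl group on the end nitrogen and a carbon group on the nitrile carbon or an N-vinyl nitrile imine with a group on the nitrile carbon and none on the vinyl group. At ωB97M-V/def2-TZVP//B3LYP-D3(BJ)/def2-SVP in the gas phase, all energies are electronic; a barrier counts from the minimum at the reactant end of the path. The barriers on the card centre on a median of 13.7 kcal/mol and, for eight of ten, stay between 13.0 kcal/mol and 14.7 kcal/mol. Estimating each member by the median of all the others gives a mean absolute error of 0.6 kcal/mol, and 97% of the members come out within two kcal/mol. For this reaction the estimate, the median of the other members, is 13.7 kcal/mol. For this reaction the calculation gives a barrier of 14.1 kcal/mol. The range of eight in ten of the card's barriers has this one inside it. The estimate came out 0.4 kcal/mol too low, a miss smaller than the card's mean error of 0.6 kcal/mol. At the saddle point, C1-C9 measures 2.40 Å to 2.42 Å in eight of ten of the card's reactions, 2.41 Å by the card's estimate and 2.41 Å in the calculation.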